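Take nothing on trust yet, and begin with what the drawing itself can vouch for: `C=C/[CH:3]=[C:5](c1ccoc1)\[CH:2]=[CH:1]/[CH3:9]>>C=C[CH2:3]/[C:5](c1ccoc1)=[CH:2]\[CH:1]=[CH2:9]`. C5 carries a furan ring, joined through one of its ring carbons, and is bonded to both C3 and C2. C3 carries a vinyl group. C1 carries the methyl carbon C9, and H9 is one of the hydrogens on C9. Comparing the two sides, H9-C9 breaks and H9-C3 forms. C9-C1 rises to a double bond, and C1-C2 drops to a single bond. C2-C5 rises to a double bond, and C5-C3 drops to a single bond.

The step drawn here, read from left to right, is a [1,5]-sigmatropic hydrogen shift.

What has to be known now? How high does the saddle point between these two structures stand, does that height come as one number or as several, and where does the step end? A convention has to be fixed for any of this: the level is ωB97M-V/def2-TZVP//B3LYP-D3(BJ)/def2-SVP in the gas phase, the energies are given in electronic energy and a barrier is counted from the reactant at its lowest located minimum, unless something else is named. On that footing the step has a 41.4 kcal/mol barrier at ωB97M-V/def2-TZVP//B3LYP-D3(BJ)/def2-SVP in the gas phase, in electronic energy, above the reactant at its lowest located minimum.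

Is that bare figure the whole answer? With zero-point energy the step shows a 38.4 kcal/mol barrier at ωB97M-V/def2-TZVP//B3LYP-D3(BJ)/def2-SVP in the gas phase, in electronic energy with zero-point energy, above the reactant at its lowest located minimum. Enthalpy brings a 37.7 kcal/mol barrier at ωB97M-V/def2-TZVP//B3LYP-D3(BJ)/def2-SVP in the gas phase, in enthalpy, above the reactant at its lowest located minimum. For free energy, the calculation has a 39.3 kcal/mol barrier at ωB97M-V/def2-TZVP//B3LYP-D3(BJ)/def2-SVP in the gas phase, in free energy (harmonic, 1 atm), above the reactant at its lowest located minimum.

Soft vibrations need a closer look. The treatment of low modes after Grimme gives each vibration an entropy between that of a harmonic oscillator and that of a free rotor, nearer the rotor the softer the vibration, while zero-point energy and enthalpy stay harmonic. Treated this way, the step shows a 39.2 kcal/mol barrier at ωB97M-V/def2-TZVP//B3LYP-D3(BJ)/def2-SVP in the gas phase, in free energy (low modes after Grimme, 1 atm), above the reactant at its lowest located minimum.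

What does the standard state do? The calculation holds a 39.3 kcal/mol barrier at ωB97M-V/def2-TZVP//B3LYP-D3(BJ)/def2-SVP in the gas phase, in free energy (harmonic, 1 M), above the reactant at its lowest located minimum beside a 39.2 kcal/mol barrier at ωB97M-V/def2-TZVP//B3LYP-D3(BJ)/def2-SVP in the gas phase, in free energy (low modes after Grimme, 1 M), above the reactant at its lowest located minimum.

Does the height depend on the level of theory? With the saddle point and the minima on both sides kept as optimised at B3LYP-D3(BJ)/def2-SVP, the barrier in electronic energy above the reactant at its lowest located minimum in the gas phase comes to 37.8 kcal/mol at B3LYP-D3(BJ)/def2-SVP, 39.2 kcal/mol at B3LYP-D3(BJ)/6-31G(d), 41.2 kcal/mol at M06-2X/6-31G(d), 37.0 kcal/mol at PBE0-D3(BJ)/def2-TZVP and 41.4 kcal/mol at ωB97M-V/def2-TZVP. Set against the level of the geometry, going from B3LYP-D3(BJ)/def2-SVP to B3LYP-D3(BJ)/6-31G(d)//B3LYP-D3(BJ)/def2-SVP, in electronic energy in the gas phase, raises the barrier, counted from the reactant at its lowest located minimum, by 1.4 kcal/mol. In the same comparison, going from B3LYP-D3(BJ)/def2-SVP to M06-2X/6-31G(d)//B3LYP-D3(BJ)/def2-SVP, in electronic energy in the gas phase, raises the barrier, counted from the reactant at its lowest located minimum, by 3.4 kcal/mol. The third comparison is this: going from B3LYP-D3(BJ)/def2-SVP to PBE0-D3(BJ)/def2-TZVP//B3LYP-D3(BJ)/def2-SVP, in electronic energy in the gas phase, moves the barrier, counted from the reactant at its lowest located minimum, by 0.8 kcal/mol: the two values count as about the same.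

And a continuum medium? Going from the gas phase to a conductor-like polarizable continuum model of acetonitrile at B3LYP-D3(BJ)/def2-SVP, in electronic energy, moves the barrier, counted from the reactant at its lowest located minimum, by 0.3 kcal/mol: the two values count as about the same, and going from the gas phase to the SMD (solvation model based on density) continuum model of acetonitrile at B3LYP-D3(BJ)/def2-SVP, in electronic energy, moves the barrier, counted from the reactant at its lowest located minimum, by 0.4 kcal/mol: the two values count as about the same. For the second solvent, going from the gas phase to a conductor-like polarizable continuum model of toluene at B3LYP-D3(BJ)/def2-SVP, in electronic energy, moves the barrier, counted from the reactant at its lowest located minimum, by 0.2 kcal/mol: the two values count as about the same, and going from the gas phase to the SMD (solvation model based on density) continuum model of toluene at B3LYP-D3(BJ)/def2-SVP, in electronic energy, moves the barrier, counted from the reactant at its lowest located minimum, by 0.3 kcal/mol: the two values count as about the same.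

Where does the step lead? The step has a reaction energy of 0.1 kcal/mol at ωB97M-V/def2-TZVP//B3LYP-D3(BJ)/def2-SVP in the gas phase, in electronic energy, between the minima at the two ends of the path. It also shows a reaction energy of 1.6 kcal/mol at B3LYP-D3(BJ)/def2-SVP in the gas phase, in electronic energy, between the minima at the two ends of the path.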